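The forecaster had the two drawn structures, the list of bonds that change, and the question. It had no geometry, no energy and no charge. The reactant is `N[C:4](N)([NH2:8])[C@H:5](N)[OH:9]` and the product is `N[C:4](N)([OH:9])[CH:5](N)[NH2:8]`.

What do the drawings say? C4 and C5 are neighbours, joined by a bond that stays. C4 carries three amino groups, one of them N8. C5 carries one amino group, a hydrogen and the hydroxyl group O9. In the product N8 sits on C5 and O9 sits on C4. The bonds C5-N8 and C4-O9 form, while C5-O9 and C4-N8 break. The reacting atoms make a ring of four atoms at the transition state.

How high should the climb be? The forecaster reasoned that an exchange of two groups across an intact carbon-carbon bond would be costly, since both migrating atoms would have to bridge the two carbons at once. It thought that the amino groups left on C4 and on C5 would ease the stretching of the breaking bonds by donating toward the carbons. The forecaster concluded that the four-centre arrangement should nevertheless leave the barrier high.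

How long should the forming bonds be at the top? The forecaster expected both bridging contacts to have similar lengths. It reasoned that the nitrogen would be the better bound bridging partner. It also expected the oxygen contact to be the shorter one in absolute terms, because carbon-oxygen bonds were thought to be intrinsically shorter.

Where should the transition state lie? The forecaster argued that the product would be the reactant with two groups swapped, so the step should be close to thermoneutral. From that it expected a saddle point roughly midway between the two ends.

Now the geometry. The nitrogen starts with C4-N8 at 1.46 Å at the reactant end of the path, and the optimised saddle point has C4-N8 at 2.30 Å at the transition state. Its new contact appears as C5-N8 at 1.95 Å. For this nitrogen contact, the forecast of 2.12 Å for C5-N8 is 0.17 Å longer than the calculated value.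

The oxygen comes next. It begins with C5-O9 at 1.40 Å at the reactant end of the path and reaches C5-O9 at 1.89 Å at the transition state. Toward its new carbon the calculation finds C4-O9 at 2.38 Å. The forecast of 2.05 Å for C4-O9 is 0.33 Å shorter than the calculated value. The guess that the oxygen contact would be the shorter one does not hold: C4-O9 is clearly longer than C5-N8.

How far have the bonds come? A convention is needed here: bond orders are Wiberg bond orders in the IAO basis and charges are IAO charges, at B3LYP-D3(BJ)/def2-SVP. On the breaking side, C4-N8 has covered 82% of the way to its product bond order at the transition state, and C5-O9 has covered 58% of the way to its product bond order. On the forming side, C5-N8 has covered 41% of the way to its product bond order, and C4-O9 has covered 3% of the way to its product bond order. Over the whole ring, the four forming and breaking bonds have made 46% of their change in bond order on average. As to the place of the saddle point on the path, the blind forecast that the transition state would be central holds: the saddle point is central.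

What does the step cost? For the energies, energies are given in electronic energy at ωB97M-V/def2-TZVP//B3LYP-D3(BJ)/def2-SVP in the gas phase, unless something else is named, and a barrier is counted from the minimum at the reactant end of the path. The two ends are separated by a 0.4 kcal/mol reaction energy in electronic energy between the minima at the two ends of the path at ωB97M-V/def2-TZVP//B3LYP-D3(BJ)/def2-SVP in the gas phase. Between them stands an 82.0 kcal/mol barrier in electronic energy above the minimum at the reactant end of the path at ωB97M-V/def2-TZVP//B3LYP-D3(BJ)/def2-SVP in the gas phase. On that height, the blind forecast of 52.0 kcal/mol for the barrier in electronic energy above the minimum at the reactant end of the path at ωB97M-V/def2-TZVP//B3LYP-D3(BJ)/def2-SVP in the gas phase lies 30.0 kcal/mol under the calculated value.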